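`N/[CH:9]=[N:7]\[CH:6](N)[NH2:3]`

What does this step do to its atoms, and how high is its barrier?

The ring in which the bonds change has four atoms at the saddle point: N3, C9, N7 and C6. They belong to this reaction: `N/[CH:9]=[N:7]\[CH:6](N)[NH2:3]>>N[CH:9](/[N:7]=[CH:6]/N)[NH2:3]`. A carbon-nitrogen bond forms, a carbon-nitrogen bond breaks, a carbon-nitrogen single bond becomes a double bond and a carbon-nitrogen double bond becomes a single bond: this step and the other members of its class, steps that start from one molecule, taken from a public data set and computed anew, share this pattern of bonds. Membership goes by the changing bonds and by which of them share an atom, not by what else the molecule bears; the largest member has 10 non-hydrogen atoms.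

Take the reactant as drawn, an open molecule built on the chain C9, N7, C6. C9 carries one hydrogen and an unlabelled amino group, and a double bond joins it to N7. N7 carries no hydrogen and is joined to C6 by a single bond. C6 is a saturated carbon with one hydrogen and two amino groups. The nitrogen of one of those groups is N3, which carries two hydrogens and is the atom that changes partner. The product is an isomer of the reactant. In the step, N3-C9 forms and C6-N3 breaks, so the amino group of N3 passes from C6 to C9. C9-N7 drops to a single bond, and C6-N7 rises to a double bond. In the product, C9 bears two amino groups and a hydrogen, and C6 bears one amino group and a hydrogen.

The two barriers told here count from the minimum at the reactant end of the path; in this class one molecule passes through the saddle point; all at B3LYP-D3(BJ)/def2-SVP in the gas phase, the geometries and harmonic frequencies too. To the electronic barrier is added the change in zero-point energy, the energy that a molecule's vibrations keep even at absolute zero. In electronic energy the barrier is 60.7 kcal/mol, with zero-point energy 57.9 kcal/mol: this step's correction comes to -2.8 kcal/mol. 99 steps counted for the class: a median correction of -1.6 kcal/mol, four in five between -2.5 kcal/mol and -0.8 kcal/mol; this step's correction lies under that range. With only the electronic barrier of a further step in hand: take off 1.6 kcal/mol, keep 0.9 kcal/mol as margin; at least four of five counted steps lay inside. What the median correction gives here, 59.1 kcal/mol, misses the computed 57.9 kcal/mol by 1.2 kcal/mol: outside the margin.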